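How high is the barrier of this step, and which of the several numbers that can be quoted should I use?

Start with what is drawn: `CC(=O)[N-:9][N+:2](C)=[CH2:1].Brc1ccc([C:8]#[CH:5])cc1>>CC(=O)[N:9]1[N:2](C)[CH2:1][CH:5]=[C:8]1c1ccc(Br)cc1`. N9 bears an acetyl group and a formal negative charge. Its neighbour N2 bears a methyl group and a formal positive charge, and a double bond joins N2 to the methylene end C1. In the other molecule, C8 carries the bromophenyl ring and C5 carries one hydrogen. Two bonds form, C1-C5 and N9-C8, while C1-N2 drops to a single bond and C5-C8 drops from a triple to a double bond. The product holds a five-membered ring.

The step drawn here, read from left to right, is a 1,3-dipolar cycloaddition of an azomethine imine to an alkyne.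

The forecaster reasoned that the alkyne would have to distort and the dipole would have to rotate before the new bonds could form. The forecaster thought that the acetyl group would draw electron density from the dipole and raise the barrier. For the far end of the path, the forecaster reasoned that two pi bonds would give way to two sigma bonds. The forecaster judged that conjugation of the new double bond with the aryl ring should add stabilisation. The forecaster argued that the loss of charge separation would help too.

Before any value, one convention: unless the sentence names something else, read every energy as electronic energy at ωB97M-V/def2-TZVP on geometries from B3LYP-D3(BJ)/def2-SVP in the gas phase and every barrier as measured from the separated molecules. The calculation finds a barrier that comes to 12.0 kcal/mol above the separated molecules, in electronic energy at ωB97M-V/def2-TZVP//B3LYP-D3(BJ)/def2-SVP in the gas phase. Concerning the height of this climb, the blind forecast of 17.0 kcal/mol for the barrier in electronic energy above the separated molecules at ωB97M-V/def2-TZVP//B3LYP-D3(BJ)/def2-SVP in the gas phase was 5.0 kcal/mol too high.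

Now go through the kinds of energy. Zero-point energy is the vibrational energy that a molecule keeps even in its lowest vibrational state. Going from electronic energy to electronic energy with zero-point energy at B3LYP-D3(BJ)/def2-SVP in the gas phase moves the barrier, counted from the separated molecules, by 0.6 kcal/mol: the two values count as about the same. Enthalpy is the next kind. Going from electronic energy to enthalpy at B3LYP-D3(BJ)/def2-SVP in the gas phase moves the barrier, counted from the separated molecules, by 0.4 kcal/mol: the two values count as about the same. Free energy comes after that, and here the computed climb is a barrier that comes to 25.0 kcal/mol above the separated molecules, in free energy (harmonic, 1 atm) at ωB97M-V/def2-TZVP//B3LYP-D3(BJ)/def2-SVP in the gas phase. Treating the low modes after Grimme yields a barrier that comes to 26.1 kcal/mol above the separated molecules, in free energy (low modes after Grimme, 1 atm) at ωB97M-V/def2-TZVP//B3LYP-D3(BJ)/def2-SVP in the gas phase. A change of standard state gives a barrier that comes to 23.1 kcal/mol above the separated molecules, in free energy (harmonic, 1 M) at ωB97M-V/def2-TZVP//B3LYP-D3(BJ)/def2-SVP in the gas phase. With the low modes after Grimme, that standard state gives a barrier that comes to 24.2 kcal/mol above the separated molecules, in free energy (low modes after Grimme, 1 M) at ωB97M-V/def2-TZVP//B3LYP-D3(BJ)/def2-SVP in the gas phase.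

All these barriers count from the separated molecules. The two partners also form a complex, and the climb from that minimum is a barrier that comes to 15.7 kcal/mol above the complex of the two partners, in electronic energy at ωB97M-V/def2-TZVP//B3LYP-D3(BJ)/def2-SVP in the gas phase. The two starting points can be set side by side. Counted from the complex of the two partners the barrier in electronic energy at B3LYP-D3(BJ)/def2-SVP in the gas phase is 6.0 kcal/mol higher than counted from the separated molecules. One caution: in a basis of this size each partner borrows the other's basis functions once the two are close, which lowers the complex and the transition state by a few kcal/mol against the separated molecules (basis-set superposition).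

Now to where the step leads. The path has a reaction energy of -54.8 kcal/mol between the minima at the two ends of the path, in electronic energy at ωB97M-V/def2-TZVP//B3LYP-D3(BJ)/def2-SVP in the gas phase. Its ends also show a reaction energy of -53.3 kcal/mol between the minima at the two ends of the path, in electronic energy at B3LYP-D3(BJ)/def2-SVP in the gas phase. The two sides have a reaction energy of -62.2 kcal/mol between the separate, relaxed molecules of the two sides, in electronic energy at ωB97M-V/def2-TZVP//B3LYP-D3(BJ)/def2-SVP in the gas phase. The blind forecast of -52.0 kcal/mol for the reaction energy in electronic energy between the separate, relaxed molecules of the two sides at ωB97M-V/def2-TZVP//B3LYP-D3(BJ)/def2-SVP in the gas phase was 10.2 kcal/mol too high.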